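What changes between these two molecules, and which atoms carry the change?

Look at what sits on the reacting atoms in `Fc1cc(F)cc([CH2:7][OH:3])c1.C[C:8](C(F)(F)F)=[O:5]>>Fc1cc(F)cc([CH:7]=[O:3])c1.C[C@@H:8](C(F)(F)F)[OH:5]`.

As drawn, from left to right, this step is an uncatalysed transfer of two hydrogens from an alcohol to a carbonyl group.

The alcohol is `[OH:3][CH2:7]c1cc(F)cc(F)c1`. Its C7 bears O3, the hydrogen H7, a second hydrogen and a benzene ring, and O3 bears H3. The ring has a fluorine atom at each of the two positions meta to C7. The carbonyl partner is the ketone `C[C:8](=[O:5])C(F)(F)F`. Its C8 is double-bonded to O5 and bears a methyl group and a trifluoromethyl group, with no hydrogen on it.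

Two bonds form and two break. On the carbon side, H7-C7 breaks and H7-C8 forms. On the oxygen side, O3-H3 breaks and H3-O5 forms. Both hydrogens start on neighbouring atoms of the alcohol, C7 and O3, and end on neighbouring atoms of the ketone, C8 and O5. C7-O3 rises to a double bond, and C8-O5 drops to a single bond.

What is new in the products is this: C7 is now the carbonyl carbon of the aldehyde `[O:3]=[CH:7]c1cc(F)cc(F)c1` and bears one hydrogen, while C8 in `C[C@H:8]([OH:5])C(F)(F)F` now bears H7 and a hydroxyl group made of O5 and the former H3, and is a stereocentre, drawn with one configuration.

The two barriers are taken from the separated molecules; one level serves throughout, B3LYP-D3(BJ)/def2-SVP in the gas phase, for geometries and harmonic frequencies too; in this class two molecules meet at the saddle point. Zero-point energy is what a molecule's vibrations keep at absolute zero; a barrier takes in its change from starting point to saddle point. The electronic barrier of this step, 15.4 kcal/mol, becomes 12.3 kcal/mol with zero-point energy: the correction amounts to -3.1 kcal/mol. In the 131 steps counted for this class the median correction is -2.4 kcal/mol, four in five from -2.9 kcal/mol to -2.0 kcal/mol; this step's correction lies under that range. With 2.4 kcal/mol taken off, the electronic barrier met the barrier with zero-point energy within 0.5 kcal/mol in at least four of five counted steps; the same serves for a further step of the class. Here: 13.0 kcal/mol with the median correction, 12.3 kcal/mol by the calculation: 0.7 kcal/mol apart, outside the margin.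

How often such an estimate holds was counted on some computed cases of the class; for further cases it may hold less often.

B3LYP-D3(BJ)/def2-SVP puts this step's electronic barrier too low: on the same geometries ωB97M-V/def2-TZVP gives 25.7 kcal/mol.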